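Read as drawn, the starting structure `C=[C:8]([CH:1]=[C:4]=[CH2:6])[NH:3]C` places an allenyl chain, C1 to C4 to C6, on the carbon C8, which also carries a terminal methylene group and the nitrogen N3. N3 bears a methyl group and the hydrogen H3. Two ways on are open from this framework.

On path 1, written out as `C=[C:8]([CH:1]=[C:4]=[CH2:6])[NH:3]C>>[CH3:6][C:4]#[CH:1].C=[C:8]=[N:3]C`, H3 moves across a ring of six atoms: C6-H3 forms, N3-H3 breaks and C8-C1 breaks, giving the two fragments `[CH:1]#[C:4][CH3:6]` and `C=[C:8]=[N:3]C`. On path 2, N3-C4 forms within a ring of four atoms, and the single product `C=C1[CH-:1][C:4](=[CH2:6])[NH+:3]1C` is drawn with a positive formal charge on N3 and a negative one on C1.

From the structures alone, the forecaster expected the fragmentation to be the easier route. The forecaster reasoned that the six-membered arrangement already has its parts lined up, with the nitrogen lone pair expected to feed into C8 as the bond to C1 loosens. The forecaster argued that C6 should accept the migrating hydrogen readily and that two neutral, closed-shell products should cost little. For the ring closure, the forecaster held that separated charges without any screening medium would be penalised heavily, and that the small ring would add a further cost. The forecaster thought that delocalisation of the negative charge could not offset these costs, and that the transition state would already carry them. A clear margin for path 1 was therefore expected.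

How far the bonds have come at each saddle point needs a definition: by bond order is meant the Wiberg bond order in the IAO basis, at B3LYP-D3(BJ)/def2-SVP. For the hydrogen transfer the calculation gives that C6-H3 has made 67% of its change in bond order at the transition state of path 1, and that N3-H3 has made 71% of its change in bond order. On the relation of these two, at the transition state of path 1, N3-H3 and C6-H3 are about equally far along. For the carbon-carbon cleavage, C8-C1 has made 59% of its change in bond order at the transition state of path 1. The calculation also yields a synchronicity of 0.95 at the transition state of path 1. Turning to the ring closure, N3-C4 has made 60% of its change in bond order at the transition state of path 2. As to position along the coordinate, the transition state is late in both paths.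

The energies need their convention: what follows is electronic energy at ωB97M-V/def2-TZVP on geometries from B3LYP-D3(BJ)/def2-SVP in the gas phase wherever nothing else is named, with each barrier counted from the minimum at the reactant end of the path. On which barrier stands where, the blind forecast that path 1 would have the lower barrier does not hold: the barrier in electronic energy above the minimum at the reactant end of the path at ωB97M-V/def2-TZVP//B3LYP-D3(BJ)/def2-SVP in the gas phase on path 2, 43.9 kcal/mol, is lower than that on path 1, 69.2 kcal/mol. According to the calculation, the barrier in electronic energy above the minimum at the reactant end of the path at ωB97M-V/def2-TZVP//B3LYP-D3(BJ)/def2-SVP in the gas phase of path 2 lies 25.3 kcal/mol below that of path 1. On the size of the margin, the blind forecast of 16.0 kcal/mol for the gap by which path 1 would lie below the other, both barriers taken in electronic energy above the minimum at the reactant end of the path at ωB97M-V/def2-TZVP//B3LYP-D3(BJ)/def2-SVP in the gas phase, came out 41.3 kcal/mol too large. Within what was examined, path 2 is favoured over path 1, of the paths computed.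

The product sides are a separate question, and here the calculation finds that the reaction energy in electronic energy between the minima at the two ends of the path at ωB97M-V/def2-TZVP//B3LYP-D3(BJ)/def2-SVP in the gas phase on path 2, 32.2 kcal/mol, is higher than that on path 1, 28.8 kcal/mol. The geometry's own level can be set beside these values: the fragmentation has a 66.2 kcal/mol barrier in electronic energy above the minimum at the reactant end of the path at B3LYP-D3(BJ)/def2-SVP in the gas phase on path 1. The ring closure has a 42.6 kcal/mol barrier in electronic energy above the minimum at the reactant end of the path at B3LYP-D3(BJ)/def2-SVP in the gas phase on path 2.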